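`C=C/[CH:4]=[N+:7](/C)[O-:6].C[C:2](C)=[CH:1]C(F)F`

Start with what sits on the reacting atoms. C4 carries a vinyl group and a hydrogen and is double-bonded to N7. N7 bears a methyl group, a positive formal charge and O6, which has the negative formal charge. In the alkene, C2 carries two methyl groups and is double-bonded to C1, which carries a difluoromethyl group and a hydrogen. The step as drawn is `C=C/[CH:4]=[N+:7](/C)[O-:6].C[C:2](C)=[CH:1]C(F)F>>C=C[C@H:4]1[N:7](C)[O:6][C@@H:1](C(F)F)[C:2]1(C)C`.

The step drawn here, read from left to right, is a 1,3-dipolar cycloaddition of a nitrone to an alkene.

Two bonds form, C4-C2 and O6-C1, and a ring of five atoms closes through C4, N7, O6, C1 and C2. C4-N7 drops to a single bond, and C2-C1 drops to a single bond. The transition state here is the exo one.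

The forecaster reasoned that the vinyl group would stabilise the nitrone through conjugation. The forecaster thought that the difluoromethyl group would give the heavily substituted alkene little real activation. The forecaster judged that this pairing would face a fairly high barrier for its class. For the whole step, the forecaster reasoned that trading two pi bonds for two sigma bonds would release a clear amount of energy. It expected the lost vinyl conjugation to take some of that back. It also expected the new quaternary carbon C2 beside its substituted neighbours to take back more.

What follows is electronic energy at ωB97M-V/def2-TZVP on geometries from B3LYP-D3(BJ)/def2-SVP in the gas phase, with each barrier counted from the separated molecules, wherever nothing else is named.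

For this saddle point the calculation gives a barrier that comes to 18.4 kcal/mol above the separated molecules, in electronic energy at ωB97M-V/def2-TZVP//B3LYP-D3(BJ)/def2-SVP in the gas phase. The blind forecast of 21.5 kcal/mol for the barrier in electronic energy above the separated molecules at ωB97M-V/def2-TZVP//B3LYP-D3(BJ)/def2-SVP in the gas phase lies 3.1 kcal/mol over the calculated value.

The two partners also form a complex at the reactant end of the path, and that offers a second zero. From this zero the count arrives at a barrier that comes to 25.1 kcal/mol above the complex of the two partners, in electronic energy at ωB97M-V/def2-TZVP//B3LYP-D3(BJ)/def2-SVP in the gas phase.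

Next comes the gap between the two zeros. Counted from the complex of the two partners the barrier in electronic energy at B3LYP-D3(BJ)/def2-SVP in the gas phase is 9.3 kcal/mol higher than counted from the separated molecules. The depth of the complex is no sharp number here: in a double-zeta basis close partners borrow each other's basis functions, and that lowers both the complex and the transition state by a few kcal/mol against the separated molecules.

The same geometries can go through other levels. Across them, the barrier in electronic energy above the separated molecules in the gas phase, always with the saddle point and the minima on both sides as optimised at B3LYP-D3(BJ)/def2-SVP, comes to 12.9 kcal/mol at B3LYP-D3(BJ)/def2-SVP, 24.5 kcal/mol at B3LYP/6-31G(d), 20.5 kcal/mol at B3LYP-D3(BJ)/def2-TZVP, 13.3 kcal/mol at M06-2X/6-31G(d) and 18.4 kcal/mol at ωB97M-V/def2-TZVP. Each comparison can start from the level of the geometries. First, going from B3LYP-D3(BJ)/def2-SVP to B3LYP/6-31G(d)//B3LYP-D3(BJ)/def2-SVP, in electronic energy in the gas phase, raises the barrier, counted from the separated molecules, by 11.6 kcal/mol. Next, going from B3LYP-D3(BJ)/def2-SVP to B3LYP-D3(BJ)/def2-TZVP//B3LYP-D3(BJ)/def2-SVP, in electronic energy in the gas phase, raises the barrier, counted from the separated molecules, by 7.6 kcal/mol. Finally, going from B3LYP-D3(BJ)/def2-SVP to M06-2X/6-31G(d)//B3LYP-D3(BJ)/def2-SVP, in electronic energy in the gas phase, moves the barrier, counted from the separated molecules, by 0.4 kcal/mol: the two values count as about the same.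

The step ends at the ring `C=C[C@H]1N(C)O[C@@H](C(F)F)C1(C)C`. The step has a reaction energy that comes to -30.3 kcal/mol between the separate, relaxed molecules of the two sides, in electronic energy at ωB97M-V/def2-TZVP//B3LYP-D3(BJ)/def2-SVP in the gas phase. The blind forecast of -20.0 kcal/mol for the reaction energy in electronic energy between the separate, relaxed molecules of the two sides at ωB97M-V/def2-TZVP//B3LYP-D3(BJ)/def2-SVP in the gas phase lies 10.3 kcal/mol over the calculated value. The path shows a reaction energy that comes to -17.2 kcal/mol between the minima at the two ends of the path, in electronic energy at ωB97M-V/def2-TZVP//B3LYP-D3(BJ)/def2-SVP in the gas phase. Its ends also show a reaction energy that comes to -9.2 kcal/mol between the minima at the two ends of the path, in electronic energy at B3LYP-D3(BJ)/def2-SVP in the gas phase.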